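`C[C@:3]12[CH:6]=[CH:10][C@H:7]([CH2:1][CH2:8]1)[C:4](C#N)=[C:5]2C#N`

Question: how high is the barrier for loss of the two-carbon bridge from this bicyclic compound, and what does the word barrier stand for? A methyl group sits on the bridgehead C3 and a hydrogen on the bridgehead C7, while cyano groups sit on C4 and C5, the alkene carbons next to those bridgeheads. The other alkene, C6 and C10, also joins the two bridgeheads, and the saturated bridge of C1 and C8 links C7 to C3. The step as drawn is `C[C@:3]12[CH:6]=[CH:10][C@H:7]([CH2:1][CH2:8]1)[C:4](C#N)=[C:5]2C#N>>C[c:3]1[cH:6][cH:10][cH:7][c:4](C#N)[c:5]1C#N.[CH2:1]=[CH2:8]`. As drawn, from left to right, this step is a retro-Diels-Alder loss of an alkene from a bicyclooctadiene to an arene. Two bonds break, C3-C8 and C7-C1.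

From the structures one would expect a clearly downhill step. The forecaster reasoned that forming the arene ring and freeing the bicyclic frame should outweigh the loss of two sigma bonds. The cyano groups should conjugate better with the arene than with the alkene of the reactant, and that should add to the driving force. The forecaster judged that the methyl group should lower the barrier slightly, and that the cyano groups would do little to it.

Energies are given in electronic energy at ωB97M-V/def2-TZVP//B3LYP-D3(BJ)/def2-SVP in the gas phase and a barrier is counted from the reactant at its lowest located minimum, unless something else is named. The calculation gives a 35.4 kcal/mol barrier at ωB97M-V/def2-TZVP//B3LYP-D3(BJ)/def2-SVP in the gas phase, in electronic energy, above the reactant at its lowest located minimum. The blind forecast of 36.0 kcal/mol for the barrier in electronic energy above the reactant at its lowest located minimum at ωB97M-V/def2-TZVP//B3LYP-D3(BJ)/def2-SVP in the gas phase was 0.6 kcal/mol too high, which counts as a hit.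

This is one of several correct numbers for the same saddle point. Going on from the bare electronic energy, the next kind brings a 32.6 kcal/mol barrier at ωB97M-V/def2-TZVP//B3LYP-D3(BJ)/def2-SVP in the gas phase, in electronic energy with zero-point energy, above the reactant at its lowest located minimum. The enthalpy of activation is the difference in enthalpy between the saddle point and the reactant, each taken as electronic energy plus zero-point energy plus thermal corrections. For this kind of energy the step has a 33.0 kcal/mol barrier at ωB97M-V/def2-TZVP//B3LYP-D3(BJ)/def2-SVP in the gas phase, in enthalpy, above the reactant at its lowest located minimum. Free energy then brings a 32.2 kcal/mol barrier at ωB97M-V/def2-TZVP//B3LYP-D3(BJ)/def2-SVP in the gas phase, in free energy (harmonic, 1 atm), above the reactant at its lowest located minimum. The treatment of low modes and the standard state both enter in a 32.2 kcal/mol barrier at ωB97M-V/def2-TZVP//B3LYP-D3(BJ)/def2-SVP in the gas phase, in free energy (low modes after Grimme, 1 M), above the reactant at its lowest located minimum.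

The next question is what other levels make of the same geometries. One set of structures, the saddle point and the minima on both sides as optimised at B3LYP-D3(BJ)/def2-SVP, gives a barrier in electronic energy above the reactant at its lowest located minimum in the gas phase of 29.0 kcal/mol at B3LYP-D3(BJ)/def2-SVP, 35.1 kcal/mol at PBE0-D3(BJ)/def2-SVP, 36.0 kcal/mol at ωB97X-D/6-311+G(d,p), 37.8 kcal/mol at ωB97X-D/def2-SVP and 35.4 kcal/mol at ωB97M-V/def2-TZVP.

Continuum solvent models come last. At B3LYP-D3(BJ)/def2-SVP, in electronic energy, a conductor-like polarizable continuum model of toluene in place of the gas phase moves the barrier, counted from the reactant at its lowest located minimum, by 0.6 kcal/mol: the two values count as about the same. At B3LYP-D3(BJ)/def2-SVP, in electronic energy, a conductor-like polarizable continuum model of acetonitrile in place of the gas phase lowers the barrier, counted from the reactant at its lowest located minimum, by 1.1 kcal/mol.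

What remains is where the step leads. The path ends at a reaction energy of 1.1 kcal/mol at ωB97M-V/def2-TZVP//B3LYP-D3(BJ)/def2-SVP in the gas phase, in electronic energy, between the minima at the two ends of the path. For the energy of the whole step, the blind forecast of -12.0 kcal/mol for the reaction energy in electronic energy between the separate, relaxed molecules of the two sides at ωB97M-V/def2-TZVP//B3LYP-D3(BJ)/def2-SVP in the gas phase was 16.4 kcal/mol too low.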